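The forecaster had the structures of the step `[CH:6]#[N+:1][NH-:4].C/[CH:9]=[CH:3]\CC#N>>C[C@H:9]1[NH:4][N:1]=[CH:6][C@H:3]1CC#N`, the bonds that change, the level and the medium; it had no number of the calculation. The step drawn here, read from left to right, is a 1,3-dipolar cycloaddition of a nitrile imine to an alkene. Partner A is `[CH:6]#[N+:1][NH-:4]`, which bears N1, N4 and C6, and partner B is `C/[CH:9]=[CH:3]\CC#N`, which bears C3 and C9.

In partner A a chain of three atoms runs from C6 through N1 to N4. C6 and N4 each carry one hydrogen, N1 bears the formal positive charge and N4 the formal negative charge, and C6 and N1 are drawn with a triple bond. In partner B, C3 and C9 are joined by a double bond drawn cis; C3 carries the cyanomethyl group and C9 carries a methyl group. Two bonds form, C6-C3 and N4-C9, and a ring of five atoms closes: C3, C6, N1, N4 and C9. In that ring C3-C9 drops to a single bond, and C6-N1 is drawn as a double bond. C6 keeps its hydrogen and ends up joined to C3 and N1. N4 keeps its hydrogen as well, and the cyanomethyl group stays outside the ring on C3.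

From these drawings the forecaster reasoned that C6 would be the more nucleophilic and more reactive end of partner A. It reasoned that the cyano group would slightly deplete C3 and that the methyl group would weakly donate to C9. C6-C3 should therefore be the shorter forming bond at the transition state, and N4-C9 should stay noticeably longer. The forecaster judged that the step would be strongly exothermic since two new bonds would replace two pi bonds. It concluded that the transition state should lie early, with both forming bonds still long. The forecaster assumed that the cis pair of substituents would add some cost compared with a terminal alkene. It thought that the alkyl groups would also slightly worsen the energy match with the dipole. From these two costs the forecaster inferred a single figure for the barrier above the complex of the two partners.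

Geometry comes next, and at the saddle point the reacting atoms form a ring of five atoms. The optimised structure has C6-C3 measuring 2.31 Å at the transition state; the forecast of 2.20 Å for C6-C3 proved 0.11 Å too short, which counts as a hit. The same structure has N4-C9 measuring 2.37 Å; the forecast of 2.42 Å for N4-C9 proved 0.05 Å too long, which counts as a hit. In the closed ring the calculation has C6-C3 measuring 1.51 Å at the product end of the path and N4-C9 measuring 1.48 Å.

Bond orders are Wiberg bond orders in the IAO basis and charges are IAO charges, at B3LYP-D3(BJ)/def2-SVP. The two new bonds carry a bond order of 0.27 for C6-C3 at the transition state and a bond order of 0.24 for N4-C9. Beside them stand a bond order of 2.13 for C6-N1, a bond order of 1.64 for C3-C9 and a bond order of 1.48 for N1-N4. C6-C3 stands at 27% of its change in bond order, and N4-C9 stands at 25% of its change in bond order. The two forming bonds have made 26% of their change in bond order on average. The blind forecast that the transition state would be early holds: the transition state is early. At the transition state, C6-C3 and N4-C9 are about equally far along, with a synchronicity of 0.95 at the transition state. Along the path the bonds change in one stage.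

Energy comes last, from the two ends of the path to the saddle point. The level is ωB97M-V/def2-TZVP//B3LYP-D3(BJ)/def2-SVP in the gas phase, the energies are given in electronic energy and a barrier is counted from the complex of the two partners, unless something else is named. The whole step comes to a reaction energy of -61.2 kcal/mol between the minima at the two ends of the path, in electronic energy at ωB97M-V/def2-TZVP//B3LYP-D3(BJ)/def2-SVP in the gas phase. What it costs to reach the saddle point splits into the distortion of each partner and the interaction between the distorted partners. The electronic distortion energy of partner B at B3LYP-D3(BJ)/def2-SVP in the gas phase, 5.7 kcal/mol, is smaller than that of partner A, 11.9 kcal/mol. The 11.9 kcal/mol of electronic energy to distort partner A, the 5.7 kcal/mol of electronic energy to distort partner B and the electronic interaction energy of -13.3 kcal/mol between them add up to the barrier of 4.3 kcal/mol in electronic energy above the separated molecules at B3LYP-D3(BJ)/def2-SVP in the gas phase. The step has to clear a barrier that comes to 14.0 kcal/mol above the complex of the two partners, in electronic energy at ωB97M-V/def2-TZVP//B3LYP-D3(BJ)/def2-SVP in the gas phase. The blind forecast of 12.0 kcal/mol for the barrier in electronic energy above the complex of the two partners at ωB97M-V/def2-TZVP//B3LYP-D3(BJ)/def2-SVP in the gas phase proved 2.0 kcal/mol too low, which counts as a hit.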